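Let us look at what sits around the reacting atoms in `COC[N:4]([C:9](C)=[O:1])[Si:7](C)(C)C>>COC/[N:4]=[C:9](\C)[O:1][Si:7](C)(C)C`. On the left, N4 carries three groups: the methoxymethyl group, the trimethylsilyl group through Si7, and the carbonyl carbon C9. C9 bears a methyl group and a double bond to O1. On the right, Si7 sits on O1, and N4 and C9 are joined by a double bond. C9 keeps its methyl group on both sides, and the methoxymethyl group stays on N4. So Si7-O1 forms and Si7-N4 breaks, while N4-C9 rises to a double bond and C9-O1 drops to a single bond.

As drawn, from left to right, this step is a 1,3-shift of a silyl group from nitrogen to oxygen.

What can we say from the drawing alone? The forecaster reasoned that sharing of the nitrogen lone pair with the carbonyl would make O1 nucleophilic. The forecaster pictured silicon taking up a fifth ligand between N4 and O1 in a cyclic arrangement. The forecaster assumed one concerted shift with no external partner. Silicon should tolerate the small angles of such an arrangement. These thoughts would set the forecaster's figure for the barrier.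

For the energy of the step, the forecaster argued that the stronger silicon-oxygen bond would favour the product. It thought that the amide stabilisation given up would roughly offset that gain. The forecaster expected relief at the substituted N4 to tip the balance toward the product. The step should therefore run downhill.

How high is the saddle point, then? Energies are given in electronic energy at ωB97M-V/def2-TZVP//B3LYP-D3(BJ)/def2-SVP in the gas phase, unless something else is named, and a barrier is counted from the reactant at its lowest located minimum. The calculation gives a barrier in electronic energy above the reactant at its lowest located minimum at ωB97M-V/def2-TZVP//B3LYP-D3(BJ)/def2-SVP in the gas phase that comes to 17.2 kcal/mol. On the height of this saddle point, the blind forecast of 25.0 kcal/mol for the barrier in electronic energy above the reactant at its lowest located minimum at ωB97M-V/def2-TZVP//B3LYP-D3(BJ)/def2-SVP in the gas phase was 7.8 kcal/mol too high.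

We keep the same geometries and turn to other levels: the barrier in electronic energy above the reactant at its lowest located minimum in the gas phase, always with the saddle point and the minima on both sides as optimised at B3LYP-D3(BJ)/def2-SVP, comes to 19.4 kcal/mol at B3LYP-D3(BJ)/def2-SVP, 20.7 kcal/mol at M06-2X/6-311+G(d,p), 18.3 kcal/mol at M06-2X/6-31G(d), 18.9 kcal/mol at M06-2X/def2-TZVP and 17.2 kcal/mol at ωB97M-V/def2-TZVP. Two of these we now compare with the level that made the geometries. Set against B3LYP-D3(BJ)/def2-SVP, M06-2X/6-311+G(d,p)//B3LYP-D3(BJ)/def2-SVP raises the barrier, counted from the reactant at its lowest located minimum, by 1.3 kcal/mol, both in electronic energy in the gas phase. Next on the board, set against B3LYP-D3(BJ)/def2-SVP, M06-2X/def2-TZVP//B3LYP-D3(BJ)/def2-SVP moves the barrier, counted from the reactant at its lowest located minimum, by 0.4 kcal/mol, which counts as about the same, both in electronic energy in the gas phase.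

Where does the step lead? The step has a reaction energy in electronic energy between the minima at the two ends of the path at ωB97M-V/def2-TZVP//B3LYP-D3(BJ)/def2-SVP in the gas phase that comes to 4.2 kcal/mol. We also note a reaction energy in electronic energy between the minima at the two ends of the path at B3LYP-D3(BJ)/def2-SVP in the gas phase that comes to 6.6 kcal/mol. We also find a reaction energy in electronic energy between the separate, relaxed molecules of the two sides at ωB97M-V/def2-TZVP//B3LYP-D3(BJ)/def2-SVP in the gas phase that comes to 4.3 kcal/mol. The blind forecast of -3.0 kcal/mol for the reaction energy in electronic energy between the separate, relaxed molecules of the two sides at ωB97M-V/def2-TZVP//B3LYP-D3(BJ)/def2-SVP in the gas phase was 7.3 kcal/mol too low.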